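Let us start with what is drawn. In `CS[CH2:1]/[CH:8]=[CH:3]\[CH:7]=[CH2:6]` the carbon C1 carries a methylthio group, the hydrogen H1 and the chain carbon C8. C8 is doubly bonded to C3 in the cis arrangement, C3 is singly bonded to C7, and C7 is doubly bonded to the methylene end C6. In `CS/[CH:1]=[CH:8]/[CH:3]=[CH:7]\[CH3:6]` the hydrogen has moved. H1-C1 breaks and H1-C6 forms. C1-C8 rises to a double bond and C8-C3 drops to a single bond. C3-C7 rises to a double bond and C7-C6 drops to a single bond. So sulfur ends up directly on a double-bond carbon, and C6 becomes a methyl group.

What would we guess with no computer at hand? The forecaster pictured a cyclic six-membered transition state with the hydrogen bridging the two chain ends. It reasoned that the cis double bond should already hold those ends near one another. The forecaster thought the sulfur lone pair would donate into the developing pi system at C1, so it expected a barrier below that of the unsubstituted hydrogen shift. For the reaction energy, the forecaster argued that sulfur conjugated with the diene should stabilise the product, and that trading a terminal alkene for an internal one should help as well.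

Now we need an energy, and a convention for it: unless something else is named, an energy here is an electronic energy at ωB97M-V/def2-TZVP on geometries from B3LYP-D3(BJ)/def2-SVP in the gas phase, and a barrier is counted from the reactant at its lowest located minimum. For the saddle point the calculation gives a barrier of 38.7 kcal/mol in electronic energy above the reactant at its lowest located minimum at ωB97M-V/def2-TZVP//B3LYP-D3(BJ)/def2-SVP in the gas phase. On the barrier, the blind forecast of 33.0 kcal/mol for the barrier in electronic energy above the reactant at its lowest located minimum at ωB97M-V/def2-TZVP//B3LYP-D3(BJ)/def2-SVP in the gas phase came out 5.7 kcal/mol too low. For the two sides the calculation gives a reaction energy of -1.9 kcal/mol in electronic energy between the separate, relaxed molecules of the two sides at ωB97M-V/def2-TZVP//B3LYP-D3(BJ)/def2-SVP in the gas phase. Here, the blind forecast of -5.0 kcal/mol for the reaction energy in electronic energy between the separate, relaxed molecules of the two sides at ωB97M-V/def2-TZVP//B3LYP-D3(BJ)/def2-SVP in the gas phase came out 3.1 kcal/mol too low.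

That one saddle point can be quoted in other kinds of energy, and we walk through them in turn. According to the calculation, going from electronic energy to electronic energy with zero-point energy lowers the barrier by 3.1 kcal/mol. With the thermal terms, going from electronic energy to enthalpy lowers the barrier by 3.6 kcal/mol. Next the calculation gives a barrier of 36.1 kcal/mol in free energy (harmonic, 1 atm) above the reactant at its lowest located minimum at ωB97M-V/def2-TZVP//B3LYP-D3(BJ)/def2-SVP in the gas phase. With the low modes treated differently it gives a barrier of 36.2 kcal/mol in free energy (low modes after Grimme, 1 atm) above the reactant at its lowest located minimum at ωB97M-V/def2-TZVP//B3LYP-D3(BJ)/def2-SVP in the gas phase. One choice remains, the standard state. The standard state of a free energy for dissolved species is a fixed concentration of one mole per litre for each species, in place of a fixed pressure. On that footing the calculation gives a barrier of 36.1 kcal/mol in free energy (harmonic, 1 M) above the reactant at its lowest located minimum at ωB97M-V/def2-TZVP//B3LYP-D3(BJ)/def2-SVP in the gas phase.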